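`c1coc([CH2:7][OH:5])n1.C[CH:6]=[O:9]`

The bonds to be made, H7-C6 and H5-O9, and the bonds to be broken, H7-C7 and O5-H5, are those of the labelled reaction `c1coc([CH2:7][OH:5])n1.C[CH:6]=[O:9]>>c1coc([CH:7]=[O:5])n1.C[CH2:6][OH:9]`. The step drawn here, read from left to right, is an uncatalysed transfer of two hydrogens from an alcohol to a carbonyl group. The alcohol `[OH:5][CH2:7]c1ncco1` is built on a five-membered oxazole ring of three carbons, one oxygen and one nitrogen. The ring carbon between the ring oxygen and the ring nitrogen carries the side chain, which begins at C7. C7 is a methylene carbon: it bears the ring, two hydrogens, of which H7 is the one that moves, and the hydroxyl oxygen O5. O5 bears H5. The two hydrogens that are transferred sit on the two ends of one carbon-oxygen single bond, C7 and O5. The carbonyl compound `C[CH:6]=[O:9]` is acetaldehyde. Its carbonyl carbon C6 bears a methyl group and one hydrogen and is joined by a double bond to O9, which carries no hydrogen. The two molecules share no bond as drawn. H7 passes from C7 to C6, and H5 passes from O5 to O9: one hydrogen goes from carbon to carbon, the other from oxygen to oxygen. C7-O5 rises to a double bond, and C6-O9 drops to a single bond. No bond of the oxazole ring and no bond of the methyl group stands among those that change. The products are the aldehyde `[O:5]=[CH:7]c1ncco1`, whose C7 now bears the ring, one hydrogen and a double-bonded O5, and ethanol `C[CH2:6][OH:9]`, whose C6 now bears the methyl group, two hydrogens and O9, with the former H5 on O9. The geometries come from B3LYP-D3(BJ)/def2-SVP; the barriers, electronic energies in the gas phase, count from the separated molecules. -3.7 kcal/mol: by so much this step's barrier moves from B3LYP/def2-SVP, 26.1 kcal/mol, to B3LYP-D3(BJ)/def2-SVP, 22.4 kcal/mol. Among the 92 steps of its class computed alike the median move is -5.1 kcal/mol; between -6.5 kcal/mol and -4.1 kcal/mol lie eight of ten: this step lies over the upper end of that span. A next step of this class computed alike: its barrier at B3LYP/def2-SVP plus the class's median, give or take 1.4 kcal/mol, is what to expect at B3LYP-D3(BJ)/def2-SVP: it held in eight of ten or more of these steps. On this step itself 26.1 kcal/mol with the median added gives 21.0 kcal/mol, 1.4 kcal/mol from the 22.4 kcal/mol at B3LYP-D3(BJ)/def2-SVP: within that allowance; that allowance is the span's longer side: a step can lie beyond the nearer end of the span and within the allowance; without the median added the miss is 3.7 kcal/mol; this step is one of the 92 steps counted. B3LYP-D3(BJ)/def2-SVP puts this step's barrier too low: on the same geometries ωB97M-V/def2-TZVP gives 32.0 kcal/mol.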